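Two ring carbonyl groups flank the reacting alkene in `[N-:3]=[N+:2]=[O:4].CC(=O)C1=CC(=O)[CH:6]=[CH:5]C1=O>>CC(=O)C1=CC(=O)[C@H:6]2[O:4][N:2]=[N:3][C@H:5]2C1=O`: C5 is bonded to one carbonyl carbon, C6 to the other, and each of these two alkene carbons bears one hydrogen. The acetyl group stands on the second alkene of the ring, on the carbon bonded to the carbonyl carbon next to C5. The step drawn here, read from left to right, is a 1,3-dipolar cycloaddition of nitrous oxide to an alkene. The alkene partner is a para-quinone with a six-membered carbon ring and one acetyl substituent. Nitrous oxide is drawn as a chain of three atoms, N3-N2-O4, with the negative formal charge on the terminal N3 and the positive formal charge on the central N2. The terminal O4 forms a new bond to C6, and the terminal N3 forms a new bond to C5. C6-C5 drops to a single bond, and O4-N2 drops to a single bond. The product as drawn carries no formal charges. Its new five-membered ring runs through C6, O4, N2, N3 and C5 and shares the C6-C5 bond with the carbon ring. C5 and C6 are stereocentres in the drawn product. Nothing was optimised in a solvent model: the gas-phase geometries are kept, and the energy in such a model is computed on them as they are; all barriers rest on electronic energies from B3LYP-D3(BJ)/def2-SVP; barriers are heights above the separated molecules. This step has a barrier of 26.3 kcal/mol in a conductor-like polarizable continuum model of acetonitrile and one of 25.1 kcal/mol in the SMD (solvation model based on density) continuum model of acetonitrile, a shift of -1.2 kcal/mol with the change of model. In the class as counted, 284 steps, eight of ten shifts lie from -1.9 kcal/mol to -1.2 kcal/mol, around a median of -1.5 kcal/mol; this step is one of the counted; it lies at the upper edge of that span. For a further step that belongs to this class, the class's rule gives that step's barrier in the SMD model of acetonitrile as the one in the conductor-like model of acetonitrile less 1.5 kcal/mol, plus or minus 0.4 kcal/mol, the span's greatest distance from the median; the margin is as wide as the shift scatters in the class and says nothing of a model's accuracy. Taking this step as the case, 26.3 kcal/mol less 1.5 kcal/mol is 24.8 kcal/mol; computed in the SMD model of acetonitrile, the barrier is 25.1 kcal/mol, a distance of 0.3 kcal/mol, inside the margin; the barrier in the conductor-like model of acetonitrile, left as it is, lies 1.2 kcal/mol from the value computed in the SMD model of acetonitrile.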